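Working through this one: `C[Si](C)(C)C[C:3]1=[CH:9][C:1](=O)[C@H:6]1F>>C[Si](C)(C)C/[C:3]([CH:9]=[C:1]=O)=[CH:6]\F`. C6 carries the fluorine and one hydrogen, and it is bonded to the carbonyl carbon C1 and to C3. C3 carries the trimethylsilylmethyl group, a methylene that links it to silicon. C9 carries only a hydrogen and joins C3 to C1. The ring as drawn has four atoms, all carbon.

On the right the ring is gone. C1-C6 breaks. C1-C9 rises to a double bond, and the oxygen stays on C1. C3-C6 rises to a double bond, and C9-C3 drops to a single bond. C6 keeps its fluorine and its hydrogen. As drawn, from left to right, this step is an electrocyclic ring opening of a cyclobutenone to a vinylketene.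

The saddle point and the minima on both sides were optimised at B3LYP-D3(BJ)/def2-SVP, and every other level in these notes is a single point on those structures. Open questions for later me: how high is the barrier at that level? What does each of the other levels give for this same saddle point? Where do the two sides of the reaction stand relative to each other at each level? And how far does each barrier sit from the geometry's own number?

What follows is electronic energy at B3LYP-D3(BJ)/def2-SVP in the gas phase wherever nothing else is named, with each barrier counted from the reactant at its lowest located minimum. For the climb out of the four-membered ring, the calculation finds a barrier in electronic energy above the reactant at its lowest located minimum at B3LYP-D3(BJ)/def2-SVP in the gas phase that comes to 23.0 kcal/mol.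

Single points next, one level at a time. The series opens with a barrier in electronic energy above the reactant at its lowest located minimum at B3LYP/6-31G(d)//B3LYP-D3(BJ)/def2-SVP in the gas phase that comes to 25.1 kcal/mol. Next stands a barrier in electronic energy above the reactant at its lowest located minimum at PBE0-D3(BJ)/def2-TZVP//B3LYP-D3(BJ)/def2-SVP in the gas phase that comes to 23.9 kcal/mol. Then comes a barrier in electronic energy above the reactant at its lowest located minimum at ωB97M-V/def2-TZVP//B3LYP-D3(BJ)/def2-SVP in the gas phase that comes to 25.3 kcal/mol, and closing the series is a barrier in electronic energy above the reactant at its lowest located minimum at ωB97X-D/def2-SVP//B3LYP-D3(BJ)/def2-SVP in the gas phase that comes to 27.3 kcal/mol.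

Now the energy between the two ends of the step, `C[Si](C)(C)CC1=CC(=O)[C@H]1F` and `C[Si](C)(C)C/C(C=C=O)=C\F`. On the geometry's own level, the calculation gives a reaction energy of -0.6 kcal/mol in electronic energy between the separate, relaxed molecules of the two sides at B3LYP-D3(BJ)/def2-SVP in the gas phase. The single points, in the same sequence, open with a reaction energy of 3.4 kcal/mol in electronic energy between the separate, relaxed molecules of the two sides at B3LYP/6-31G(d)//B3LYP-D3(BJ)/def2-SVP in the gas phase and a reaction energy of 2.4 kcal/mol in electronic energy between the separate, relaxed molecules of the two sides at PBE0-D3(BJ)/def2-TZVP//B3LYP-D3(BJ)/def2-SVP in the gas phase. The series ends with a reaction energy of 1.3 kcal/mol in electronic energy between the separate, relaxed molecules of the two sides at ωB97M-V/def2-TZVP//B3LYP-D3(BJ)/def2-SVP in the gas phase and a reaction energy of 3.6 kcal/mol in electronic energy between the separate, relaxed molecules of the two sides at ωB97X-D/def2-SVP//B3LYP-D3(BJ)/def2-SVP in the gas phase.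

Back to the barrier, taking each single point against the geometry's own number, in the same sequence. For the first of them, in electronic energy in the gas phase, the change from B3LYP-D3(BJ)/def2-SVP to B3LYP/6-31G(d)//B3LYP-D3(BJ)/def2-SVP raises the barrier, counted from the reactant at its lowest located minimum, by 2.1 kcal/mol. For the second, in electronic energy in the gas phase, the change from B3LYP-D3(BJ)/def2-SVP to PBE0-D3(BJ)/def2-TZVP//B3LYP-D3(BJ)/def2-SVP moves the barrier, counted from the reactant at its lowest located minimum, by 0.9 kcal/mol, which counts as about the same. For the third, in electronic energy in the gas phase, the change from B3LYP-D3(BJ)/def2-SVP to ωB97M-V/def2-TZVP//B3LYP-D3(BJ)/def2-SVP raises the barrier, counted from the reactant at its lowest located minimum, by 2.4 kcal/mol. And for the closing one, in electronic energy in the gas phase, the change from B3LYP-D3(BJ)/def2-SVP to ωB97X-D/def2-SVP//B3LYP-D3(BJ)/def2-SVP raises the barrier, counted from the reactant at its lowest located minimum, by 4.3 kcal/mol.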